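`COC(=O)[C@@:3]12[C@@H](C)[C@H](Cl)[C@@H:6]([CH:7]=[CH:9]1)[O:2][C:1]2=O`

Bridged lactone, one step, worth keeping straight. C3 is a quaternary carbon: it carries the methyl ester, the lactone carbonyl carbon C1, the alkene carbon C9 and a ring carbon with a methyl group on it. C6 carries the lactone oxygen O2, the alkene carbon C7 and a ring carbon with a chlorine on it, and that chlorine-bearing carbon is joined to the methyl-bearing one. The six-membered carbocycle runs through C3, C9, C7, C6 and those two substituted carbons. The two-atom bridge of O2 and C1 spans C3 and C6, and C1 also holds a carbonyl oxygen.

The reaction as drawn: `COC(=O)[C@@:3]12[C@@H](C)[C@H](Cl)[C@@H:6]([CH:7]=[CH:9]1)[O:2][C:1]2=O>>COC(=O)[C:3]1=[CH:9][CH:7]=[CH:6][C@@H](Cl)[C@@H]1C.O=[C:1]=[O:2]`.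

As drawn, from left to right, this step is a retro-Diels-Alder loss of carbon dioxide from the bicyclic adduct of a 2-pyrone and an alkene.

Two bonds break, C3-C1 and C6-O2, and the bridge leaves as carbon dioxide. In the drawn structures C3-C9 rises to a double bond, C7-C6 rises to a double bond, C9-C7 drops to a single bond, and O2-C1 rises to a double bond. The ester stays on C3, and the chlorine and the methyl group stay on their ring carbons.

For the numbers to come, barriers are counted from the minimum at the reactant end of the path; unless something else is named they are given in electronic energy, in the gas phase, at B3LYP-D3(BJ)/def2-SVP. Bond orders are Wiberg bond orders in the IAO basis.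

Watch C3-C1 and C6-O2 along the path: at 27% of the stretch of the path in which the bonds change the electronic energy at B3LYP-D3(BJ)/def2-SVP in the gas phase is 22.2 kcal/mol above the minimum at the reactant end of the path, with C3-C1 at 1.67 Å (bond order 0.78), C6-O2 at 1.86 Å (0.63).

How high is the saddle point? The calculation gives a 31.0 kcal/mol barrier in electronic energy above the minimum at the reactant end of the path at B3LYP-D3(BJ)/def2-SVP in the gas phase. Right beside it stands a 38.2 kcal/mol barrier in electronic energy above the minimum at the reactant end of the path at ωB97M-V/def2-TZVP//B3LYP-D3(BJ)/def2-SVP in the gas phase.

Where does the transition state lie? The transition state lies at 51% of the stretch of the path in which the bonds change.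

Which lengths and bond orders do C3-C1 and C6-O2 have at that point? At 51% of the stretch of the path in which the bonds change the electronic energy at B3LYP-D3(BJ)/def2-SVP in the gas phase is 31.0 kcal/mol above the minimum at the reactant end of the path, with C3-C1 at 1.89 Å (bond order 0.50), C6-O2 at 2.06 Å (0.32).

How far have the two breaking bonds changed there? The two breaking bonds have made 55% of their change in bond order at the transition state, on average: by that measure (under 40% early, over 60% late) it is central; where it lies on the way, in per cent of the stretch, is another measure. The path runs in one stage.

Back to C3-C1 and C6-O2 on the other side of the saddle point: at 96% of the stretch of the path in which the bonds change the electronic energy at B3LYP-D3(BJ)/def2-SVP in the gas phase is 10.5 kcal/mol above the minimum at the reactant end of the path, with C3-C1 at 2.39 Å (bond order 0.08), C6-O2 at 2.35 Å (0.04).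

At 96% of that stretch the path is not yet at its end: the energy there lies 28.6 kcal/mol above the minimum at the product end of the path. For the whole step the calculation finds a -18.1 kcal/mol reaction energy in electronic energy between the minima at the two ends of the path at B3LYP-D3(BJ)/def2-SVP in the gas phase.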